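Which bonds change in `[CH:2]#[N+:5][S-:8].C[C:1]#[C:7]C>>C[c:1]1[cH:2][n:5][s:8][c:7]1C`, and what barrier does this step have? C2-C1 and S8-C7 have to be made, and no bond is broken outright: C2-N5 and C1-C7 remain as bonds, each drawn triple on the left and standing as a ring bond on the right. As drawn, from left to right, this step is a 1,3-dipolar cycloaddition of a nitrile sulfide to an alkyne. The nitrile sulfide is `[CH:2]#[N+:5][S-:8]`, an open chain of three heavy atoms: C2, N5 and S8. C2 is a carbon end that bears one hydrogen and is joined to N5 by the triple bond. N5 is the middle atom; it bears no substituent and carries the formal positive charge. S8 is the other end of the chain: it is singly bonded to N5, bears nothing else and carries the formal negative charge. The alkyne is `C[C:1]#[C:7]C`. C1 and C7 are the two carbons of its triple bond, and each bears one methyl group. The alkyne has no other substituent, so its two ends are alike as drawn. C2, one end of the chain, bonds to C1, and S8, the other end, bonds to C7. The product is `C[c:1]1[cH:2][n:5][s:8][c:7]1C`, an isothiazole. What is new in it is a five-membered ring of C1, C2, N5, S8 and C7, and the formal charges are gone. In that ring C2 bears its hydrogen, S8 bears no substituent, and C1 and C7 each bear a methyl group. Electronic energies in the gas phase, barriers from the separated molecules; both levels on geometries from B3LYP-D3(BJ)/def2-SVP. From B3LYP/def2-SVP to B3LYP-D3(BJ)/def2-SVP this step's barrier goes from 15.4 kcal/mol to 9.5 kcal/mol: by -5.9 kcal/mol. Of its class 298 steps are computed alike: for them that move has a median of -8.1 kcal/mol, and eight of ten lie between -10.0 kcal/mol and -6.1 kcal/mol: this step lies over the upper end of that span. Add the class's median to a barrier at B3LYP/def2-SVP: in eight of ten or more of these steps the sum lay within 2.0 kcal/mol of the barrier at B3LYP-D3(BJ)/def2-SVP; on a next step of the class allow for as much. For this step the sum is 7.3 kcal/mol and the barrier at B3LYP-D3(BJ)/def2-SVP 9.5 kcal/mol: 2.2 kcal/mol apart, outside the allowance.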